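Look at the board with me and take your time over the structures: `CC(=O)C[S:7]C.CC[S@+:2](C)[CH3:5]>>CC(=O)C[S@+:7](C)[CH3:5].CC[S:2]C`.

The forecaster reasoned that the two sulfides on either side of this equation would be closely matched, and that the transition state would be nearly symmetric. Let us get the cast straight before we follow that thought any further. The step drawn here, read from left to right, is a bimolecular transfer of an alkyl group from an onium salt to a sulfide. Partner A is `C[S:7]CC(C)=O`, which bears S7, and partner B is `CC[S+:2](C)[CH3:5]`, which bears S2 and C5.

What can you read off the drawing? S7 is neutral and carries a methyl group and a methylene, and that methylene is attached to the ketone carbonyl. S2 bears the positive charge and carries an ethyl group, a methyl group and the methyl carbon C5. Across the arrow, S7-C5 forms and C5-S2 breaks. On the right you find `CC(=O)C[S+:7](C)[CH3:5]`, with the positive charge now on S7, and the neutral sulfide `CC[S:2]C`, which bears S2. Keep your eye on C5 from here on.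

Where might the two sides differ, then? The forecaster argued that the carbonyl would lower the donor strength of S7 somewhat. It expected the intervening methylene to keep that effect small. It reasoned that S2 would be a slightly better donor and a somewhat poorer leaving group. The forecaster pictured both partial bonds stretched beyond a normal single bond. The forecaster concluded that the forming bond would be marginally shorter than the breaking one. And how high should the climb be? The forecaster reasoned that both groups would nudge the barrier upward a little. It concluded that the transition state would be central.

So you have four items in your notes: one barrier, two lengths and one position. Let us take them up in turn, geometry before energy.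

What does the path look like overall? The path runs in one stage. Take the ends of the path as your reference, where the calculation has C5-S2 measuring 1.81 Å at the reactant end of the path and S7-C5 measuring 1.81 Å at the product end of the path.

Now move to the saddle point and start with the new bond. The optimised structure has S7-C5 measuring 2.34 Å at the transition state. The forecast of 2.32 Å for S7-C5 was 0.02 Å too short, which counts as a hit. And the bond to the leaving sulfur? The computed geometry has C5-S2 measuring 2.41 Å. The forecast of 2.38 Å for C5-S2 was 0.03 Å too short, which counts as a hit.

Lengths are one measure, and bond orders are another. The bond orders are of Wiberg's kind, in the IAO basis and the charges are IAO charges, at B3LYP-D3(BJ)/ma-def2-SVP (with p functions on hydrogen). How far has each bond come at the saddle point? The calculation assigns a bond order of 0.47 for S7-C5 at the transition state and a bond order of 0.43 for C5-S2. S7-C5 has made 48% of its change in bond order, and C5-S2 has made 57% of its change in bond order. On average the two forming and breaking bonds stand at 52% of their change in bond order, alongside a synchronicity of 0.91 at the transition state. Where does that leave the transition state on the path? The blind forecast that the transition state would be central holds: this is a central transition state.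

Now follow the charge over the three atoms in the middle of the action. For S7, the calculation has 0.07 e on S7 at the reactant end of the path and 0.35 e on S7 at the transition state. At the central carbon, you see -0.49 e on C5 at the reactant end of the path and -0.34 e on C5 at the transition state. The leaving sulfur shows 0.73 e on S2 at the reactant end of the path and 0.29 e on S2 at the transition state.

You have the geometry and the charges, and only the energies remain. What follows is electronic energy at PBE0-D3(BJ)/def2-TZVP on geometries from B3LYP-D3(BJ)/ma-def2-SVP (with p functions on hydrogen) in a conductor-like polarizable continuum model of acetonitrile wherever nothing else is named, with each barrier counted from the separated molecules; the geometries were optimised in that medium too. How do the frontier orbitals of the two partners face each other? Partner A brings the HOMO of partner A at -6.4 eV at B3LYP-D3(BJ)/ma-def2-SVP (with p functions on hydrogen). Partner B brings the LUMO of partner B at -0.4 eV at B3LYP-D3(BJ)/ma-def2-SVP (with p functions on hydrogen). The gap from the HOMO of partner B to the LUMO of partner A at B3LYP-D3(BJ)/ma-def2-SVP (with p functions on hydrogen), 8.3 eV, is larger than the gap from the HOMO of partner A to the LUMO of partner B at B3LYP-D3(BJ)/ma-def2-SVP (with p functions on hydrogen), 6.0 eV.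

What about the two sides of the equation? Comparing them, the calculation arrives at a reaction energy in electronic energy between the separate, relaxed molecules of the two sides at PBE0-D3(BJ)/def2-TZVP//B3LYP-D3(BJ)/ma-def2-SVP (with p functions on hydrogen) in a conductor-like polarizable continuum model of acetonitrile that comes to 3.7 kcal/mol.

And how high is the climb between them? The computed path has a barrier of 24.0 kcal/mol in electronic energy above the separated molecules at PBE0-D3(BJ)/def2-TZVP//B3LYP-D3(BJ)/ma-def2-SVP (with p functions on hydrogen) in a conductor-like polarizable continuum model of acetonitrile. The blind forecast of 23.0 kcal/mol for the barrier in electronic energy above the separated molecules at PBE0-D3(BJ)/def2-TZVP//B3LYP-D3(BJ)/ma-def2-SVP (with p functions on hydrogen) in a conductor-like polarizable continuum model of acetonitrile was 1.0 kcal/mol too low, which counts as a hit.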